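For `Cl[C:2]1=[CH:9]C[CH:5]=[CH:4]1.C/[N:7]=[CH:3]/c1cccnc1>>C[N:7]1[C@@H:9]2C[C@@H:5]([CH:4]=[C:2]2Cl)[C@H:3]1c1cccnc1`, the job is two new bonds, C5-C3 and C9-N7. The rest of the change is a reshuffling of the bonds already drawn. C3-N7 drops to a single bond. In the five-membered ring, C2-C9 drops to a single bond, C5-C4 drops to a single bond, and C4-C2 rises to a double bond. The chlorine stays on C2, the methyl group stays on N7, and the pyridine ring stays on C3. The ring methylene ends up as a one-carbon bridge between C5 and C9.

As drawn, from left to right, this step is a hetero-Diels-Alder reaction of a diene with a heterodienophile.

At the transition state the reacting atoms C5, C4, C2, C9, N7 and C3 make a ring of six atoms, and the calculation has it endo. That gives one saddle point to deal with, and a chemist who wants to know what it costs has some plain questions to ask. How high is the climb? Does the number stay put when the energy method changes on the same structures? What happens when a solvent continuum replaces empty space? And where does the step end up?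

Anyone quoting a barrier has to say which one. For this step, here the level is ωB97M-V/def2-TZVP//B3LYP-D3(BJ)/def2-SVP in the gas phase, energies are told in electronic energy and a barrier is measured from the separated molecules, save where something else is named. On that footing the calculation arrives at a barrier of 25.9 kcal/mol above the separated molecules, in electronic energy at ωB97M-V/def2-TZVP//B3LYP-D3(BJ)/def2-SVP in the gas phase.

Now keep the structures and swap the energy method. One set of structures, the saddle point and the minima on both sides as optimised at B3LYP-D3(BJ)/def2-SVP, gives a barrier in electronic energy above the separated molecules in the gas phase of 20.0 kcal/mol at B3LYP-D3(BJ)/def2-SVP, 21.3 kcal/mol at PBE0-D3(BJ)/def2-TZVP, 26.1 kcal/mol at ωB97X-D/6-311+G(d,p) and 25.9 kcal/mol at ωB97M-V/def2-TZVP. Two of those values can be held against the starting one. In the first comparison, set against B3LYP-D3(BJ)/def2-SVP, PBE0-D3(BJ)/def2-TZVP//B3LYP-D3(BJ)/def2-SVP raises the barrier, counted from the separated molecules, by 1.3 kcal/mol; both barriers are in electronic energy in the gas phase. In the second, set against B3LYP-D3(BJ)/def2-SVP, ωB97X-D/6-311+G(d,p)//B3LYP-D3(BJ)/def2-SVP raises the barrier, counted from the separated molecules, by 6.1 kcal/mol; both barriers are in electronic energy in the gas phase.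

Two solvents come next, each treated with two continuum models. Take the first solvent. Going from the gas phase to a conductor-like polarizable continuum model of acetonitrile at B3LYP-D3(BJ)/def2-SVP, in electronic energy, moves the barrier, counted from the separated molecules, by 0.8 kcal/mol: the two values count as about the same. With its second model, going from the gas phase to the SMD (solvation model based on density) continuum model of acetonitrile at B3LYP-D3(BJ)/def2-SVP, in electronic energy, raises the barrier, counted from the separated molecules, by 1.4 kcal/mol. The other solvent gets the same treatment. Going from the gas phase to a conductor-like polarizable continuum model of toluene at B3LYP-D3(BJ)/def2-SVP, in electronic energy, moves the barrier, counted from the separated molecules, by 0.5 kcal/mol: the two values count as about the same. With its second model, going from the gas phase to the SMD (solvation model based on density) continuum model of toluene at B3LYP-D3(BJ)/def2-SVP, in electronic energy, raises the barrier, counted from the separated molecules, by 1.6 kcal/mol.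

That leaves the bridged product at the far end of the path.

The path shows a -6.2 kcal/mol reaction energy between the minima at the two ends of the path, in electronic energy at B3LYP-D3(BJ)/def2-SVP in the gas phase.

The step closes on a -10.4 kcal/mol reaction energy between the minima at the two ends of the path, in electronic energy at ωB97M-V/def2-TZVP//B3LYP-D3(BJ)/def2-SVP in the gas phase.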